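`C/[N+:2]([O-:3])=[CH:6]/C#N.FC(F)(F)[C:8]#[N:1]`

In which ring of atoms do the bonds change? At the saddle point the reacting atoms form a ring of five atoms, C6, N2, O3, C8 and N1, and the reaction as drawn carries the labels of all of them: `C/[N+:2]([O-:3])=[CH:6]/C#N.FC(F)(F)[C:8]#[N:1]>>C[N:2]1[O:3][C:8](C(F)(F)F)=[N:1][C@H:6]1C#N`.

As drawn, from left to right, this step is a 1,3-dipolar cycloaddition of a nitrone to a nitrile.

What does the nitrone bring to that ring? The nitrone is `C/[N+:2]([O-:3])=[CH:6]/C#N`, and it supplies three of the atoms: O3, N2 and C6. N2 bears a methyl group and a formal positive charge, has a double bond to C6 and a single bond to O3. O3 bears the formal negative charge. C6 bears one hydrogen and a cyano group.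

What does the nitrile bring? The nitrile is `FC(F)(F)[C:8]#[N:1]`, and it supplies the other two atoms, C8 and N1, joined by a triple bond. C8 bears a trifluoromethyl group, and N1 bears no other group. The cyano group on C6 also holds a carbon-nitrogen triple bond, but it carries no label in the reaction and stands as drawn in the product.

Which atoms join? O3 and C6 are the two ends of the nitrone's chain of three atoms, and C8 and N1 are the two atoms of the nitrile's triple bond. Two bonds form, C6-N1 and O3-C8.

What becomes of the multiple bonds? C6-N2 drops to a single bond. N1-C8, a triple bond in the nitrile, is a double bond in the product.

What is new in the product? The product is `C[N:2]1[O:3][C:8](C(F)(F)F)=[N:1][C@H:6]1C#N`, a closed ring of five atoms with no formal charges on N2 or O3. C8 bears the trifluoromethyl group, and C6, bonded to N1, N2, a hydrogen and the cyano group, is now a stereocentre, drawn as one configuration.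

B3LYP-D3(BJ)/def2-SVP for energies, geometries and harmonic frequencies alike, ideal gases at 298.15 K and 1 atm each; in this class two molecules meet at the saddle point, and barriers count from the separated molecules.

From electronic to Gibbs free energy a barrier adds three changes: zero-point energy, thermal enthalpy, and entropy times minus the temperature.

The barrier goes from 9.4 kcal/mol in electronic energy to 22.8 kcal/mol in free energy: by +13.4 kcal/mol.

The entropy term alone comes to +12.8 kcal/mol: at the saddle point two molecules move as one unit, and free motion has turned into vibration.

Four in five of 49 counted reactions of the class show a correction from +13.5 kcal/mol to +14.8 kcal/mol, median +14.1 kcal/mol; here it lies under that range.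

A margin of 0.7 kcal/mol around the electronic barrier plus 14.1 kcal/mol took in at least four in five of these reactions: keep it for a further reaction.

Here: 23.5 kcal/mol by the sum, 22.8 kcal/mol by the calculation: 0.7 kcal/mol apart, inside the margin; the margin is the longer of that range's two sides from the median, so a reaction beyond the end nearer the median can still lie inside it.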